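`Br[C:8]#[N+:5][O-:1].O=C1CCC[CH:3]=[C:6]1Cl`

Put the two drawings side by side and start with the atoms that will react. In both cases the partner is `[O-:1][N+:5]#[C:8]Br`, and it meets a six-membered ring ketone across the double bond between C3 and C6. In `O=C1CCC[CH:3]=[C:6]1Cl` a chlorine sits on C6; in `CO[C:6]1=[CH:3]CCCC1=O` a methoxy group sits on C6. Everything else is shared: C6 stands next to the ketone carbon, and C3 carries a hydrogen. What must happen? C8-C3 forms, O1-C6 forms, C8-N5 drops to a double bond, and C3-C6 drops to a single bond. At the transition state the reacting atoms form a ring of five atoms. The group that you vary therefore sits directly on an atom that gains a bond.

That leaves you with some open questions. What does the swap do to the barrier? Does it touch only the new bond at C6, or the one at C3 as well? How evenly do the two bonds grow?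

Begin with the energies, where the level is ωB97M-V/def2-TZVP//B3LYP-D3(BJ)/def2-SVP in the gas phase and the energies are given in electronic energy, unless something else is named; a barrier is counted from the separated molecules. How high is the barrier in each member? From the chloro member to the methoxy member the barrier in electronic energy above the separated molecules at ωB97M-V/def2-TZVP//B3LYP-D3(BJ)/def2-SVP in the gas phase goes down by 4.3 kcal/mol, from 11.8 kcal/mol to 7.5 kcal/mol.

Now look inside the two transition states, where the bond orders are of Wiberg's kind, in the IAO basis, at B3LYP-D3(BJ)/def2-SVP. The varied group stands on C6, and the bond to ask about next is O1-C6. How far has it come? The share of its change in bond order that O1-C6 has made at the transition state of the chloro member, 16%, is larger than that at the transition state of the methoxy member, 10%. Then move to the other end of the old double bond, where C3 meets C8 of the partner. What about C8-C3? The share of its change in bond order that C8-C3 has made at the transition state of the chloro member, 33%, is larger than that at the transition state of the methoxy member, 23%. Within one member you can also compare the two bonds directly: C8-C3 is further along than O1-C6 at the transition state of the chloro member. Now take both new bonds at once: the mean share of their change in bond order that the two forming bonds have made at the transition state of the methoxy member, 16%, is smaller than that at the transition state of the chloro member, 24%. Where on the path does that place the saddle point? The transition state is early in both members. And how evenly do the bonds change? The synchronicity at the transition state of the chloro member, 0.65, is larger than that at the transition state of the methoxy member, 0.59.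

Where does the step end? Each product carries the new five-membered ring, with the bromine on C8 and the varied group on C6. The reaction energy in electronic energy between the separate, relaxed molecules of the two sides at ωB97M-V/def2-TZVP//B3LYP-D3(BJ)/def2-SVP in the gas phase for the methoxy member, -58.5 kcal/mol, is lower than that for the chloro member, -53.8 kcal/mol.

Finally, set the two members side by side again: the barrier in electronic energy above the separated molecules at B3LYP-D3(BJ)/def2-SVP in the gas phase for the chloro member, 6.1 kcal/mol, is higher than that for the methoxy member, 0.4 kcal/mol.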